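`N[C:9](=O)[O:1]/[N:6]=[N:7]/O`

A: On seeing the structures, the forecaster thought of a shift of the carbamoyl group from O1 to N7, across the unit made of O1, N6 and N7.

B: Let us put the structures down before we go on.

A: The reactant is `N[C:9](=O)[O:1]/[N:6]=[N:7]/O` and the product is `N[C:9](=O)[N:7](O)[N:6]=[O:1]`. The carbonyl carbon C9 carries an amino group on both sides of the arrow. In the reactant C9 is bonded to O1, and N7 bears a hydroxyl group. In the product C9 is bonded to N7, which keeps its hydroxyl group.

B: So which bonds must change as drawn?

A: C9-N7 forms. C9-O1 breaks. O1-N6 rises to a double bond, and N6-N7 drops to a single bond. The reacting atoms C9, O1, N6 and N7 close a ring of four atoms at the transition state.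

B: How did the forecaster get from there to a barrier?

A: The forecaster reasoned that the lone pair on N7 could add to the carbonyl carbon while O1 departs. It reasoned that a ring of four atoms would force angles away from ideal at every corner, so the barrier should be raised by that. The forecaster argued that delivery of the nitrogen within one molecule should keep the barrier below what plain cleavage of a bond would cost. The forecaster thought the amino group would make C9 a poorer target for N7, but it thought the same group would steady positive charge on C9 as O1 leaves.

B: And the position of the transition state?

A: The forecaster assumed that both partial bonds in a four-centre acyl shift would be stretched to a like degree, so it guessed a central transition state. The forecaster expected the forming bond from carbon to nitrogen to be the longer of the two partial bonds.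

B: Then geometry comes next. What does the saddle point look like?

A: The calculation gives lengths of 1.90 Å for C9-N7 and 1.97 Å for C9-O1 at the transition state. It thus does not bear out the forecaster's guess that C9-N7 would be the longer of the two partial bonds. For reference, it gives C9-O1 at 1.39 Å at the reactant end of the path, and C9-N7 at 1.45 Å at the product end of the path.

B: Lengths are one gauge. What about the bonding itself?

A: A convention is needed here: the bond orders are of Wiberg's kind, in the IAO basis and the charges are IAO charges, at B3LYP-D3(BJ)/def2-SVP. The calculation gives a bond order of 0.40 for C9-N7 at the transition state and a bond order of 0.33 for C9-O1. Along the other two edges of the ring it gives a bond order of 1.35 for O1-N6 and a bond order of 1.58 for N6-N7.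

B: How far along is each of the two bonds to C9?

A: By the calculation, C9-N7 has covered 42% of the way to its product bond order, while C9-O1 has covered 66% of the way to its product bond order. On the sequence, at the transition state, C9-O1 is further along than C9-N7. And on average the two forming and breaking bonds stand at 54% of their change in bond order at the transition state.

B: Does charge build on C9?

A: The calculation gives 0.58 e on C9 at the reactant end of the path and 0.50 e on C9 at the transition state. For the departing oxygen it gives -0.28 e on O1 at the reactant end of the path and -0.35 e on O1 at the transition state.

B: Now the energies. How are they counted?

A: As a convention, unless something else is named, an energy here is an electronic energy at ωB97M-V/def2-TZVP on geometries from B3LYP-D3(BJ)/def2-SVP in the gas phase, and a barrier is counted from the minimum at the reactant end of the path. The calculation gives a barrier of 39.9 kcal/mol in electronic energy above the minimum at the reactant end of the path at ωB97M-V/def2-TZVP//B3LYP-D3(BJ)/def2-SVP in the gas phase.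

B: Does the choice of functional move that number?

A: According to the calculation, on this one geometry the barrier in electronic energy above the minimum at the reactant end of the path in the gas phase comes to 34.4 kcal/mol at B3LYP-D3(BJ)/def2-SVP, 42.8 kcal/mol at M06-2X/def2-TZVP and 39.9 kcal/mol at ωB97M-V/def2-TZVP.

B: And the two ends of the path?

A: The calculation gives a reaction energy of 7.9 kcal/mol in electronic energy between the minima at the two ends of the path at ωB97M-V/def2-TZVP//B3LYP-D3(BJ)/def2-SVP in the gas phase.

B: Then take the guesses one by one, starting with the height.

A: On the barrier, the blind forecast of 31.0 kcal/mol for the barrier in electronic energy above the minimum at the reactant end of the path at ωB97M-V/def2-TZVP//B3LYP-D3(BJ)/def2-SVP in the gas phase came out 8.9 kcal/mol too low.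

B: The place of the saddle point on the path?

A: On that item, the blind forecast that the transition state would be central holds: the transition state is central.

B: The forming bond?

A: For this length, the blind forecast of 1.95 Å for C9-N7 at the transition state came out 0.05 Å too long, which counts as a hit.

B: And the breaking bond?

A: For that one, the forecast of 1.85 Å for C9-O1 came out 0.12 Å too short, which counts as a hit.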